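Take `C[C@H:3]1[C:7](=O)[CH:2]=[C:1]1c1ncco1>>C/[CH:3]=[C:1](\c1ncco1)[CH:2]=[C:7]=O`: the one bond that has to break is C7-C3, and no two atoms that start apart have to join. The other changes sit along the chain of carbons that stays behind. C7-C2 rises to a double bond. C1-C3 rises to a double bond. C2-C1 drops to a single bond.

As a bench chemist I read the drawing like this. The reactant carries a four-membered ring made of C1, C2, C7 and C3, with the carbonyl oxygen on C7, a methyl group on C3 and a five-membered ring holding oxygen and nitrogen on C1. All three of those stay where they are. C3 is drawn as a stereocentre in the reactant and as a double-bond carbon in the product, and C7 ends up with double bonds to both C2 and its oxygen. The step drawn here, read from left to right, is an electrocyclic ring opening of a cyclobutenone to a vinylketene.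

A barrier in a paper always carries the name of a level, and I want to see how far the number differs from one level to the next. What does it cost to open this ring? How far apart do the levels stand on that cost? Does the open chain end above or below the ring?

The level here is B3LYP-D3(BJ)/def2-SVP in the gas phase and the kind of energy electronic energy, save where another is named; a barrier is measured from the reactant at its lowest located minimum. The saddle point and the minima on both sides were optimised at B3LYP-D3(BJ)/def2-SVP, and each of the other levels is a single point on those geometries.

Take the shifts one level at a time, for this saddle point alone. From B3LYP-D3(BJ)/def2-SVP to B3LYP/6-31G(d)//B3LYP-D3(BJ)/def2-SVP the barrier, counted from the reactant at its lowest located minimum, moves by 0.9 kcal/mol, which counts as about the same; both barriers are in electronic energy in the gas phase. Next in line, from B3LYP-D3(BJ)/def2-SVP to PBE0-D3(BJ)/def2-TZVP//B3LYP-D3(BJ)/def2-SVP the barrier, counted from the reactant at its lowest located minimum, rises by 1.6 kcal/mol; both barriers are in electronic energy in the gas phase. The two remaining levels carry the same basis set as the one just named. For the first of them, from B3LYP-D3(BJ)/def2-SVP to ωB97M-V/def2-TZVP//B3LYP-D3(BJ)/def2-SVP the barrier, counted from the reactant at its lowest located minimum, rises by 3.3 kcal/mol; both barriers are in electronic energy in the gas phase. For the second, from B3LYP-D3(BJ)/def2-SVP to ωB97X-D/def2-TZVP//B3LYP-D3(BJ)/def2-SVP the barrier, counted from the reactant at its lowest located minimum, rises by 3.8 kcal/mol; both barriers are in electronic energy in the gas phase.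

So what does the ring opening cost at each level? In the same order, keeping the structures of the saddle point and of the minima on both sides as B3LYP-D3(BJ)/def2-SVP gave them, the barrier in electronic energy above the reactant at its lowest located minimum in the gas phase is 25.3 kcal/mol at B3LYP-D3(BJ)/def2-SVP, 26.2 kcal/mol at B3LYP/6-31G(d), 26.9 kcal/mol at PBE0-D3(BJ)/def2-TZVP, 28.6 kcal/mol at ωB97M-V/def2-TZVP and 29.1 kcal/mol at ωB97X-D/def2-TZVP.

Now the balance between the ring and the open chain. The level of the geometry gives a -2.3 kcal/mol reaction energy at B3LYP-D3(BJ)/def2-SVP in the gas phase, in electronic energy, between the reactant and the product, each at its lowest located minimum. Beside it stands a 0.3 kcal/mol reaction energy at B3LYP/6-31G(d)//B3LYP-D3(BJ)/def2-SVP in the gas phase, in electronic energy, between the reactant and the product, each at its lowest located minimum. Next comes a 1.8 kcal/mol reaction energy at PBE0-D3(BJ)/def2-TZVP//B3LYP-D3(BJ)/def2-SVP in the gas phase, in electronic energy, between the reactant and the product, each at its lowest located minimum. Then there is a 0.6 kcal/mol reaction energy at ωB97M-V/def2-TZVP//B3LYP-D3(BJ)/def2-SVP in the gas phase, in electronic energy, between the reactant and the product, each at its lowest located minimum. The list closes with a 1.6 kcal/mol reaction energy at ωB97X-D/def2-TZVP//B3LYP-D3(BJ)/def2-SVP in the gas phase, in electronic energy, between the reactant and the product, each at its lowest located minimum.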